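Note to self, start at the reacting atoms of `c1cc([C:5]2=[CH:6][C@H:7]3[CH:10]=[CH:3][C@@H:8]2[CH2:1][CH2:2]3)co1`: the bridgehead carbons C7 and C8 each carry one hydrogen, and each is bonded to a methylene carbon, C2 on C7 and C1 on C8. C5, next to C8, bears a furan ring through the furan's beta carbon; C6, next to C7, bears one hydrogen. The step as drawn: `c1cc([C:5]2=[CH:6][C@H:7]3[CH:10]=[CH:3][C@@H:8]2[CH2:1][CH2:2]3)co1>>c1cc(-[c:5]2[cH:8][cH:3][cH:10][cH:7][cH:6]2)co1.[CH2:1]=[CH2:2]`. The step drawn here, read from left to right, is a retro-Diels-Alder loss of an alkene from a bicyclooctadiene to an arene. The reactant has three two-carbon bridges between C7 and C8: the methylene pair C1 and C2, the double bond C5-C6, and the double bond C3-C10, whose carbons carry one hydrogen each. On the product side stand two molecules: `[cH:10]1[cH:3][cH:8][c:5](-c2ccoc2)[cH:6][cH:7]1`, a benzene ring with the furan ring on C5, and ethene, `[CH2:1]=[CH2:2]`, made of C1 and C2. Two bonds break, C8-C1 and C7-C2. No pair of atoms unconnected in the reactant becomes bonded. C1-C2 rises to a double bond. C8-C3, C8-C5, C10-C7 and C7-C6, drawn single on the left, are bonds of the benzene ring on the right, and C3-C10 and C5-C6, drawn double on the left, are bonds of that ring as well. A reaction energy is the difference between the separate, relaxed molecules of the two sides; one set of geometries, optimised at B3LYP-D3(BJ)/def2-SVP, serves both levels; the energies are electronic, in the gas phase. This step's reaction energy reads -8.4 kcal/mol at B3LYP/def2-SVP and -1.3 kcal/mol at B3LYP-D3(BJ)/def2-SVP: a shift of +7.1 kcal/mol. For this class (174 counted steps), the median shift is +8.0 kcal/mol and eight of ten fall between +7.2 kcal/mol and +9.3 kcal/mol; among those counted, this step lies under that span. With a further step of this class in hand, add 8.0 kcal/mol to its reaction energy at B3LYP/def2-SVP to estimate the one at B3LYP-D3(BJ)/def2-SVP, give or take 1.3 kcal/mol, as far as that span reaches from the median; it is the shift's spread that the margin measures: how near either level comes to the true value is another matter. Worked on this step, -8.4 kcal/mol plus 8.0 kcal/mol makes -0.4 kcal/mol; the calculation at B3LYP-D3(BJ)/def2-SVP has -1.3 kcal/mol; the difference, 0.9 kcal/mol, is inside the margin; if the 8.0 kcal/mol is left out, the gap comes to 7.1 kcal/mol; since the margin is the span's longer side, a step beyond the end nearer the median can still lie inside it. With the geometries unchanged, a better level, ωB97M-V/def2-TZVP, gives this step a reaction energy of +2.2 kcal/mol. Whether the step is uphill or downhill therefore depends on the level.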